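The structures as drawn are `C[C:9]#[C:4][C@@H:1](C=O)[O:2][S:8]C>>C[C:9](=[C:4]=[CH:1]C=O)[S@:8](C)=[O:2]`. On the left, C1 bears a hydrogen, an aldehyde group, the oxygen O2 and the alkyne carbon C4. The other alkyne carbon, C9, bears a methyl group, and S8 links O2 to a second methyl group.

Which bonds must change? The C9-S8 bond forms and the C1-O2 bond breaks. C4-C1 rises to a double bond, and so does O2-S8. C4 ends up with double bonds to both C9 and C1. As drawn, from left to right, this step is a [2,3]-sigmatropic rearrangement of a propargylic sulfenate to an allenyl sulfoxide. In the calculation, the reacting atoms at the transition state form a ring of five atoms, and the aldehyde's carbonyl group is s-cis to the developing C4-C1 double bond.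

What can the structures alone say about the energies? The forecaster reasoned that the aldehyde group on C1 would weaken the breaking carbon-oxygen bond. It reasoned that the methyl group on C9 would help the forming carbon-sulfur bond. The forecaster expected the sulfoxide to be stabilised by its polarised sulfur-oxygen bond. Conjugation of the allene with the aldehyde should offset the cost of the cumulated system and the loss of the alkyne. The forecaster concluded that the step should run clearly downhill.

How high is the saddle point? Unless something else is named, an energy here is an electronic energy at ωB97M-V/def2-TZVP on geometries from B3LYP-D3(BJ)/def2-SVP in the gas phase and a barrier is counted from the minimum at the reactant end of the path. The calculation puts the step at a barrier of 20.6 kcal/mol above the minimum at the reactant end of the path, in electronic energy at ωB97M-V/def2-TZVP//B3LYP-D3(BJ)/def2-SVP in the gas phase. The blind forecast of 20.0 kcal/mol for the barrier in electronic energy above the minimum at the reactant end of the path at ωB97M-V/def2-TZVP//B3LYP-D3(BJ)/def2-SVP in the gas phase was 0.6 kcal/mol too low, which counts as a hit.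

What happens to that number as the kind of energy changes? Zero-point energy comes first and leaves a barrier of 19.6 kcal/mol above the minimum at the reactant end of the path, in electronic energy with zero-point energy at ωB97M-V/def2-TZVP//B3LYP-D3(BJ)/def2-SVP in the gas phase. Enthalpy brings a barrier of 19.3 kcal/mol above the minimum at the reactant end of the path, in enthalpy at ωB97M-V/def2-TZVP//B3LYP-D3(BJ)/def2-SVP in the gas phase. On the geometry's own level, going from electronic energy to enthalpy at B3LYP-D3(BJ)/def2-SVP in the gas phase lowers the barrier, counted from the minimum at the reactant end of the path, by 1.3 kcal/mol.

The harmonic free energy yields a barrier of 22.1 kcal/mol above the minimum at the reactant end of the path, in free energy (harmonic, 1 atm) at ωB97M-V/def2-TZVP//B3LYP-D3(BJ)/def2-SVP in the gas phase. The matching shift is plain too: going from electronic energy to free energy (harmonic, 1 atm) at B3LYP-D3(BJ)/def2-SVP in the gas phase raises the barrier, counted from the minimum at the reactant end of the path, by 1.5 kcal/mol. The low-mode treatment yields a barrier of 20.6 kcal/mol above the minimum at the reactant end of the path, in free energy (low modes after Grimme, 1 atm) at ωB97M-V/def2-TZVP//B3LYP-D3(BJ)/def2-SVP in the gas phase. Its shift reads differently: going from electronic energy to free energy (low modes after Grimme, 1 atm) at B3LYP-D3(BJ)/def2-SVP in the gas phase moves the barrier, counted from the minimum at the reactant end of the path, by 0.0 kcal/mol: the two values count as about the same.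

The standard state of a free energy names the reference concentration of every species, given as a pressure for a gas and as a molarity for a dissolved species. The molar standard state has a barrier of 22.1 kcal/mol above the minimum at the reactant end of the path, in free energy (harmonic, 1 M) at ωB97M-V/def2-TZVP//B3LYP-D3(BJ)/def2-SVP in the gas phase. With the low-mode treatment it has a barrier of 20.6 kcal/mol above the minimum at the reactant end of the path, in free energy (low modes after Grimme, 1 M) at ωB97M-V/def2-TZVP//B3LYP-D3(BJ)/def2-SVP in the gas phase.

What do other levels make of the same geometries? The barrier in electronic energy above the minimum at the reactant end of the path in the gas phase, always with the saddle point and the minima on both sides as optimised at B3LYP-D3(BJ)/def2-SVP, comes to 15.2 kcal/mol at B3LYP-D3(BJ)/def2-SVP, 13.7 kcal/mol at B3LYP-D3(BJ)/6-31G(d), 25.1 kcal/mol at M06-2X/6-31G(d), 13.5 kcal/mol at PBE0-D3(BJ)/def2-TZVP and 20.6 kcal/mol at ωB97M-V/def2-TZVP. Set against the geometry's own level, in electronic energy in the gas phase, the change from B3LYP-D3(BJ)/def2-SVP to B3LYP-D3(BJ)/6-31G(d)//B3LYP-D3(BJ)/def2-SVP lowers the barrier, counted from the minimum at the reactant end of the path, by 1.5 kcal/mol. By the same yardstick, in electronic energy in the gas phase, the change from B3LYP-D3(BJ)/def2-SVP to M06-2X/6-31G(d)//B3LYP-D3(BJ)/def2-SVP raises the barrier, counted from the minimum at the reactant end of the path, by 9.9 kcal/mol. Finally, in electronic energy in the gas phase, the change from B3LYP-D3(BJ)/def2-SVP to PBE0-D3(BJ)/def2-TZVP//B3LYP-D3(BJ)/def2-SVP lowers the barrier, counted from the minimum at the reactant end of the path, by 1.7 kcal/mol.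

Where does the step lead? The step has a reaction energy that comes to 1.8 kcal/mol between the minima at the two ends of the path, in electronic energy at B3LYP-D3(BJ)/def2-SVP in the gas phase. The path shows a reaction energy that comes to -5.9 kcal/mol between the minima at the two ends of the path, in electronic energy at ωB97M-V/def2-TZVP//B3LYP-D3(BJ)/def2-SVP in the gas phase. The blind forecast of -18.0 kcal/mol for the reaction energy in electronic energy between the minima at the two ends of the path at ωB97M-V/def2-TZVP//B3LYP-D3(BJ)/def2-SVP in the gas phase was 12.1 kcal/mol too low.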